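Groups at the reacting atoms, straight off the drawing: `C[C:5]1(C)[C:7](=O)[O:4][C@@H:2]1C1CC1>>C[C:5](C)=[C:7]=O.C1CC1[CH:2]=[O:4]`. The step drawn here, read from left to right, is a [2+2] cycloreversion of a beta-lactone to a ketene and a carbonyl compound.

The reactant is `C[C:5]1(C)[C:7](=O)[O:4][C@@H:2]1C1CC1`. Its ring has four members: C2, O4, C7 and C5. C5 carries two methyl groups and has C2 and C7 as its ring neighbours, with no hydrogen on it. C7 is the carbonyl carbon of the lactone: an exocyclic oxygen sits on it through a double bond, and a single bond joins it to the ring oxygen O4. O4 is joined by single bonds to C7 and C2, which makes it the ester oxygen. C2 is the one stereocentre of the molecule. It carries a hydrogen and a cyclopropyl group, and its two ring neighbours are O4 and C5. The three-membered ring on C2 has no labelled atoms, and none of its bonds is on the list of changes.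

Two ring bonds break, C5-C2 and O4-C7, and these two share no atom. The remaining ring bonds stay in place: C5-C7 rises to a double bond, and C2-O4 rises to a double bond. One molecule becomes two. The ketene `C[C:5](C)=[C:7]=O` has the new double bond between C5 and C7, with C5 bearing its two methyl groups and C7 bearing a double bond on each side. The aldehyde `[O:4]=[CH:2]C1CC1` has the new double bond between C2 and O4, with C2 bearing its hydrogen and the cyclopropyl group as a flat carbonyl carbon.

B3LYP-D3(BJ)/def2-SVP, gas phase, for energies, geometries and harmonic frequencies alike; in this class one molecule passes through the saddle point, and both barriers count from the reactant at its lowest located minimum. Vibrations keep half a quantum each even at absolute zero: the zero-point energy; its change on the way to the saddle point goes into the barrier. The barrier goes from 53.0 kcal/mol in electronic energy to 49.8 kcal/mol with zero-point energy: by -3.2 kcal/mol. Four in five of 166 counted reactions of the class show a correction from -3.5 kcal/mol to -2.6 kcal/mol, median -3.0 kcal/mol. Among these reactions a correction of -3.0 kcal/mol brought the electronic barrier to the one with zero-point energy, within a margin of 0.5 kcal/mol, in at least four cases in five. Here: 53.0 kcal/mol less 3.0 kcal/mol leaves 50.0 kcal/mol, against 49.8 kcal/mol computed: 0.2 kcal/mol apart, inside the margin.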